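`Clc1ccc([C:9]#[N+:8][S-:7])cc1.[CH2:6]=[CH2:5]`

Student: People quote different numbers for the barrier of one and the same step, so which number is the barrier here?

Tutor: Begin with the bonds. C9-C6 and S7-C5 have to be made, in this reaction: `Clc1ccc([C:9]#[N+:8][S-:7])cc1.[CH2:6]=[CH2:5]>>Clc1ccc([C:9]2=[N:8][S:7][CH2:5][CH2:6]2)cc1`. C6-C5 drops to a single bond, and C9-N8 drops to a double bond. The ethene carbons end up joined to the carbon and the sulfur at the two ends of the chain of three atoms, and the product carries a five-membered ring. The step drawn here, read from left to right, is a 1,3-dipolar cycloaddition of a nitrile sulfide to an alkene.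

Now the open questions. How high is the pass between these two ends? Does that height stay put when we change the kind of energy, the level of theory or the medium?

We need one convention to start from. Energies are given in electronic energy at ωB97M-V/def2-TZVP//B3LYP-D3(BJ)/def2-SVP in the gas phase, unless something else is named, and a barrier is counted from the separated molecules. On this footing the step has a barrier of 7.9 kcal/mol in electronic energy above the separated molecules at ωB97M-V/def2-TZVP//B3LYP-D3(BJ)/def2-SVP in the gas phase.

Now walk through the kinds of energy. Next comes a barrier of 9.3 kcal/mol in electronic energy with zero-point energy above the separated molecules at ωB97M-V/def2-TZVP//B3LYP-D3(BJ)/def2-SVP in the gas phase. At the level of the geometries, going from electronic energy to electronic energy with zero-point energy at B3LYP-D3(BJ)/def2-SVP in the gas phase raises the barrier, counted from the separated molecules, by 1.4 kcal/mol. The enthalpy entry is a barrier of 8.5 kcal/mol in enthalpy above the separated molecules at ωB97M-V/def2-TZVP//B3LYP-D3(BJ)/def2-SVP in the gas phase. For the same comparison, going from electronic energy to enthalpy at B3LYP-D3(BJ)/def2-SVP in the gas phase moves the barrier, counted from the separated molecules, by 0.6 kcal/mol, which counts as about the same.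

The free energy gives a barrier of 19.7 kcal/mol in free energy (harmonic, 1 atm) above the separated molecules at ωB97M-V/def2-TZVP//B3LYP-D3(BJ)/def2-SVP in the gas phase. A separate treatment of the low modes gives a barrier of 20.0 kcal/mol in free energy (low modes after Grimme, 1 atm) above the separated molecules at ωB97M-V/def2-TZVP//B3LYP-D3(BJ)/def2-SVP in the gas phase.

One choice remains. The standard state of a free energy for dissolved molecules is the fixed reference concentration at which each species is counted. On that reference the step has a barrier of 17.8 kcal/mol in free energy (harmonic, 1 M) above the separated molecules at ωB97M-V/def2-TZVP//B3LYP-D3(BJ)/def2-SVP in the gas phase. With the low modes treated as before, the entry is a barrier of 18.1 kcal/mol in free energy (low modes after Grimme, 1 M) above the separated molecules at ωB97M-V/def2-TZVP//B3LYP-D3(BJ)/def2-SVP in the gas phase. Seen from the level of the geometries, going from electronic energy to free energy (harmonic, 1 M) at B3LYP-D3(BJ)/def2-SVP in the gas phase raises the barrier, counted from the separated molecules, by 10.0 kcal/mol.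

Now hold the structures still and change the level of theory. Keeping the structures of the saddle point and of the minima on both sides as B3LYP-D3(BJ)/def2-SVP gave them, the barrier in electronic energy above the separated molecules in the gas phase is 3.7 kcal/mol at B3LYP-D3(BJ)/def2-SVP, 8.6 kcal/mol at ωB97X-D/6-311+G(d,p), 7.1 kcal/mol at ωB97X-D/def2-SVP, 9.1 kcal/mol at ωB97X-D/def2-TZVP and 7.9 kcal/mol at ωB97M-V/def2-TZVP. Taken one at a time, going from B3LYP-D3(BJ)/def2-SVP to ωB97X-D/def2-SVP//B3LYP-D3(BJ)/def2-SVP, in electronic energy in the gas phase, raises the barrier, counted from the separated molecules, by 3.4 kcal/mol. In the same way, going from B3LYP-D3(BJ)/def2-SVP to ωB97X-D/6-311+G(d,p)//B3LYP-D3(BJ)/def2-SVP, in electronic energy in the gas phase, raises the barrier, counted from the separated molecules, by 4.9 kcal/mol. The remaining comparison reads alike: going from B3LYP-D3(BJ)/def2-SVP to ωB97X-D/def2-TZVP//B3LYP-D3(BJ)/def2-SVP, in electronic energy in the gas phase, raises the barrier, counted from the separated molecules, by 5.4 kcal/mol.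

Last comes the medium, with two continuum treatments for each of two solvents. Going from the gas phase to a conductor-like polarizable continuum model of acetonitrile at B3LYP-D3(BJ)/def2-SVP, in electronic energy, raises the barrier, counted from the separated molecules, by 2.3 kcal/mol. Likewise, going from the gas phase to the SMD (solvation model based on density) continuum model of acetonitrile at B3LYP-D3(BJ)/def2-SVP, in electronic energy, raises the barrier, counted from the separated molecules, by 2.1 kcal/mol. For the other solvent, going from the gas phase to a conductor-like polarizable continuum model of toluene at B3LYP-D3(BJ)/def2-SVP, in electronic energy, raises the barrier, counted from the separated molecules, by 1.2 kcal/mol. In the second treatment, going from the gas phase to the SMD (solvation model based on density) continuum model of toluene at B3LYP-D3(BJ)/def2-SVP, in electronic energy, raises the barrier, counted from the separated molecules, by 1.4 kcal/mol.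

And where does the step lead? The step has a -41.4 kcal/mol reaction energy in electronic energy between the minima at the two ends of the path at B3LYP-D3(BJ)/def2-SVP in the gas phase. It also has a -50.2 kcal/mol reaction energy in electronic energy between the minima at the two ends of the path at ωB97M-V/def2-TZVP//B3LYP-D3(BJ)/def2-SVP in the gas phase.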